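Here is the problem as it is set. Take the step `C=[N:9][O:4][C:2](=O)[O:6]C>>C=[N:9][O:6]C.O=[C:2]=[O:4]`, in which the single reactant `C=NOC(=O)OC` gives the two products `C=NOC` and `O=C=O`. How high is the barrier, and where between reactant and products does the transition state stand? The convention for the answer: what follows is electronic energy at B3LYP-D3/TZVP in the gas phase wherever nothing else is named, with each barrier counted from the reactant as the data set optimised it on its own. The RGD1 data set reports no path followed from this saddle point at a DFT level; it assigned the saddle point to this reaction with a trained classifier; the energies, at B3LYP-D3/TZVP, are the set's own, and the bond orders and charges are ours, at B3LYP-D3(BJ)/def2-SVP on the set's geometries.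

Now the solution, and you begin with the drawing. What is bonded to what in the reactant? N9 carries O4, O4 is bonded to C2, and C2 carries the methoxy oxygen O6 as well as a carbonyl oxygen. In the products N9 is bonded to O6, while C2 keeps O4 and the carbonyl oxygen as carbon dioxide. So you can list the changes: O6-N9 forms, O4-N9 breaks, C2-O6 breaks, and C2-O4 rises to a double bond. Which atoms take part? N9, O4, C2 and O6, a ring of four atoms at the transition state.

How high would you put the barrier from the drawing alone? A forecaster who saw only the structures reasoned that a four-membered ring of reacting atoms gives poor orbital overlap. It reasoned that the breaking and the forming nitrogen-oxygen bonds are of one type, so that the exchange itself should offer no pull. The forecaster thought that the gain from carbon dioxide would be felt only beyond the saddle point. The forecaster judged that the imine nitrogen would give no strong help toward O6, and it expected a high barrier.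

For this case the calculation gives a 55.1 kcal/mol barrier in electronic energy at B3LYP-D3/TZVP in the gas phase (above the reactant as the data set optimised it on its own). On the barrier: the blind forecast of 48.0 kcal/mol for the barrier in electronic energy at B3LYP-D3/TZVP in the gas phase (above the reactant as the data set optimised it on its own) lies 7.1 kcal/mol under the calculated value. What do the two sides say? The calculation gives a reaction energy of -10.7 kcal/mol in electronic energy at B3LYP-D3/TZVP in the gas phase (between the molecules of the two sides, each as the data set optimised it on its own). And the way back? For the reverse reaction the calculation gives a 65.9 kcal/mol reverse barrier in electronic energy at B3LYP-D3/TZVP in the gas phase (above the separate products, each as the data set optimised it on its own).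

Next question: what does the ring look like at the saddle point? The forecaster reasoned that C2 should bend readily toward the linear shape of carbon dioxide, so that C2-O6 should be well stretched. It expected the new O6-N9 contact to be somewhat shorter than the breaking bond, and it expected that contact to be long beside a finished nitrogen-oxygen single bond.

The calculated geometry has O6-N9 at 2.00 Å and O4-N9 at 2.13 Å and C2-O6 at 1.51 Å at the transition state. On the forming bond: the forecast of 1.85 Å for O6-N9 is 0.15 Å shorter than the calculated value and counts as a hit. On the bond from the carbonate carbon to the methoxy oxygen: the forecast of 1.95 Å for C2-O6 is 0.44 Å longer than the calculated value.

How far has each bond come? You need a yardstick for that: the charges are IAO charges and the bond orders are of Wiberg's kind, in the IAO basis, at B3LYP-D3(BJ)/def2-SVP on the data set's geometries. On the two bonds at nitrogen: O4-N9 stands at 65% of its change in bond order at the transition state, and O6-N9 stands at 37% of its change in bond order. On the third: C2-O6 stands at 32% of its change in bond order. Setting the two breaking bonds side by side, the bond order of O4-N9 at the transition state, 0.34, is smaller than that of C2-O6, 0.72. The bond that stays in carbon dioxide appears as C2-O4 with a bond order of 1.42 at the transition state. And the position of the saddle point as a whole? On average, the three forming and breaking bonds have made 45% of their change in bond order on average, and this is a central transition state.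

The answer: a barrier of 55.1 kcal/mol in electronic energy at B3LYP-D3/TZVP in the gas phase (above the reactant as the data set optimised it on its own); a central transition state.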